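`C[Si](C)(C)C[C:6]([C:9](C)=[CH2:2])=[N+:7]=[N-:1]`

Which bonds have to be made and broken among C2, C9, C6, N7 and N1? Here is the step as drawn: `C[Si](C)(C)C[C:6]([C:9](C)=[CH2:2])=[N+:7]=[N-:1]>>C[Si](C)(C)C[C:6]1=[C:9](C)[CH2:2][N:1]=[N:7]1`. The step drawn here, read from left to right, is a 1,5-electrocyclisation of a vinyldiazo compound to a 3H-pyrazole.

Start on the left, with `[CH2:2]=[C:9](C)[C:6](C[Si](C)(C)C)=[N+:7]=[N-:1]`. What kind of molecule do you see? It is an open chain. C6 is double-bonded to N7, and N7 is double-bonded to the terminal nitrogen N1, with a formal plus charge on N7 and a formal minus charge on N1. C6 is singly bonded to C9, and C9 is double-bonded to the terminal methylene carbon C2.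

Now look at the right, at `CC1=C(C[Si](C)(C)C)N=NC1`. What do you find there? You find a ring compound with no formal charges, its five-membered ring made of three carbons and two nitrogens.

Which bond is new? You need only one, C2-N1, and it closes the ring. Which bonds are gone? None is drawn as lost outright: the changes among the old bonds are changes of order. C2-C9 drops to a single bond. C6-N7 drops to a single bond as well. C9-C6 rises to a double bond. The formal charges on N7 and N1 are gone.

What else sits at the reacting atoms? C6 carries a trimethylsilylmethyl group, and C9 carries a methyl group.

In this class one molecule becomes another; everything here is at B3LYP-D3(BJ)/def2-SVP in the gas phase, the geometries and harmonic frequencies too; a reaction energy here is the product side's energy less the reactant side's, taken between the reactant and the product, each at its lowest located minimum; 298.15 K, every species an ideal gas at 1 atm. This step's reaction energy is -11.2 kcal/mol in electronic energy and -10.0 kcal/mol in free energy: a correction of +1.2 kcal/mol. The entropy term alone comes to +0.8 kcal/mol: as many molecules leave as entered, and what changes is mostly vibration; the remaining +0.4 kcal/mol of the correction comes from zero-point energy and thermal enthalpy. Over all 14,077 computed steps in which one molecule becomes another, whatever their class, none larger than 26 non-hydrogen atoms, 0.0 kcal/mol is the median correction, and from -1.7 kcal/mol to +2.8 kcal/mol lie four in five; a step of an unknown class can go by its electronic reaction energy alone, give or take 2.8 kcal/mol. Counting this class alone, 97 steps give a median correction of +1.8 kcal/mol, four in five between +1.0 kcal/mol and +2.4 kcal/mol; the step told here stands inside that range. The finer rule puts the reaction energy in free energy of a further step of the class at its electronic reaction energy plus 1.8 kcal/mol, margin 0.8 kcal/mol, as far as that range reaches from the median; neither margin says how accurate a reaction energy is at this level: each measures the spread of the correction. Here the rule by the count of molecules leaves -11.2 kcal/mol as it stands, and the calculation gives -10.0 kcal/mol: a gap of 1.2 kcal/mol, inside that rule's margin of 2.8 kcal/mol. The class's rule on this step: -11.2 kcal/mol plus 1.8 kcal/mol gives -9.4 kcal/mol, 0.6 kcal/mol from the computed -10.0 kcal/mol, inside the class's margin of 0.8 kcal/mol; here the class's rule comes nearer.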